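`c1ccc([N+:9](=[CH2:6])[O-:1])cc1.CO[CH:7]=[CH2:8]>>CO[C@H:7]1[CH2:6][N:9](c2ccccc2)[O:1][CH2:8]1`

`CC[N+:9](=[CH2:6])[O-:1].CO[CH:7]=[CH2:8]>>CC[N:9]1[CH2:6][C@H:7](OC)[CH2:8][O:1]1`

The two reactions drawn here belong to one class: read from left to right, each is a 1,3-dipolar cycloaddition of a nitrone to an alkene.

The single change between the two structures is the group on N9: a phenyl ring in the phenyl member, an ethyl group in the ethyl member. Everything else in the drawings is shared. Each nitrone has N9 carrying a formal positive charge, double-bonded to the methylene carbon C6 and single-bonded to O1, which carries the formal negative charge. The partner in both members is methyl vinyl ether, whose C7 bears the methoxy group and whose C8 is the unsubstituted methylene end. In both members two bonds form: C6-C7 and O1-C8. C6-N9 drops to a single bond, C7-C8 drops to a single bond, and no bond breaks outright. The varied group sits directly on N9, the middle atom of the chain from C6 to O1. N9 takes on no new bond itself, but it stands next to C6 and O1, the two atoms of the nitrone that do, and its bond to C6 is one of the two that drop to a single bond. The products are neutral five-membered rings of O1, N9, C6, C7 and C8, with the methoxy group on C7; N9 carries the phenyl ring in the phenyl member's product and the ethyl group in the ethyl member's.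

At 1.0 kcal/mol or less a gap counts as too close to call; one set of geometries, from the gas phase, serves both media; the two barriers have the same kind of zero: the separated molecules; electronic energy and the level B3LYP-D3(BJ)/def2-SVP apply to every barrier here.

The phenyl member's barrier stands at 9.8 kcal/mol and the ethyl member's at 14.9 kcal/mol in the gas phase; the phenyl member's is the lower by 5.1 kcal/mol.

The phenyl member comes to a barrier of 12.5 kcal/mol in a conductor-like polarizable continuum model of acetonitrile, the ethyl member to one of 18.0 kcal/mol; the phenyl member's is the lower by 5.5 kcal/mol.

From the gas phase to the conductor-like model of acetonitrile the phenyl member's barrier moves by +2.7 kcal/mol and the ethyl member's by +3.1 kcal/mol; taken as the ethyl member's barrier less the phenyl member's, the gap is +5.1 kcal/mol in the gas phase and +5.5 kcal/mol in the conductor-like model of acetonitrile, a move of 0.4 kcal/mol.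

Among 348 counted pairs that 443 reactions of the class form, a single barrier moves by a median of 3.1 kcal/mol, the gap of a pair by a median of 0.5 kcal/mol, signs left aside; eight of ten gaps stay within 1.0 kcal/mol; taken over the 252 pairs whose gap is called in the gas phase: the same order in the conductor-like model of acetonitrile in 222, the other order in 2, too close to call in 28; this pair is among those counted.

Where a further pair of the class comes in, carry the gap over from the gas phase to the conductor-like model of acetonitrile unchanged and allow 1.0 kcal/mol, which covers eight cases of ten; the barriers themselves move at least twice as far: 3.1 kcal/mol in the median against 0.5 kcal/mol; how true the continuum model is lies outside these numbers.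

With 0.4 kcal/mol, the move of this pair's gap lies within the allowance of 1.0 kcal/mol; the phenyl member has the lower barrier in the gas phase and in the conductor-like model of acetonitrile alike: the order holds.

How often such an estimate holds was counted on some computed cases of the class; for further cases it may hold less often.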